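Three bonds have to change in this step, and the drawing names them: `N#CC[C:7]1([C:5](=[O:2])[N-:3][Br:9])CCC1>>N#CC[C:7]1([N:3]=[C:5]=[O:2])CCC1.[Br-:9]`. Between the two sides, C7-N3 forms, C7-C5 breaks and N3-Br9 breaks. Read from left to right, the ring carbon C7 lets go of the carbonyl carbon C5 and takes up the nitrogen N3, while Br9 departs from N3 as bromide ion. C5 stays bonded to N3, and C5-N3 rises to a double bond. The anion carries its negative charge on N3 as drawn. The arm that ends in the cyano group stays where it is, and the product `N#CCC1(N=C=O)CCC1` keeps the ring of four carbons.

The step drawn here, read from left to right, is a Hofmann rearrangement of an N-haloamide anion to an isocyanate and a halide ion.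

For a chemist weighing up this reaction, the questions are plain. How high is the climb from the anion to the saddle point? Which number is meant when somebody quotes that climb: bare electronic energy, enthalpy or free energy? How far does it move with the method, and how far with the solvent?

Ground rules come before any number. The setting, unless another is named: electronic energy, ωB97M-V/def2-TZVP//B3LYP-D3(BJ)/ma-def2-SVP (with p functions on hydrogen), a conductor-like polarizable continuum model of water, with a barrier measured from the reactant at its lowest located minimum; the geometries were optimised in that medium too. The climb comes out as a 21.4 kcal/mol barrier in electronic energy above the reactant at its lowest located minimum at ωB97M-V/def2-TZVP//B3LYP-D3(BJ)/ma-def2-SVP (with p functions on hydrogen) in a conductor-like polarizable continuum model of water.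

Zero-point energy is the vibrational energy that a molecule keeps even at absolute zero. With that term in the count, the calculation has a 19.7 kcal/mol barrier in electronic energy with zero-point energy above the reactant at its lowest located minimum at ωB97M-V/def2-TZVP//B3LYP-D3(BJ)/ma-def2-SVP (with p functions on hydrogen) in a conductor-like polarizable continuum model of water. Enthalpy comes next, with a 20.0 kcal/mol barrier in enthalpy above the reactant at its lowest located minimum at ωB97M-V/def2-TZVP//B3LYP-D3(BJ)/ma-def2-SVP (with p functions on hydrogen) in a conductor-like polarizable continuum model of water. The free-energy figure is a 19.0 kcal/mol barrier in free energy (harmonic, 1 atm) above the reactant at its lowest located minimum at ωB97M-V/def2-TZVP//B3LYP-D3(BJ)/ma-def2-SVP (with p functions on hydrogen) in a conductor-like polarizable continuum model of water. A different handling of the low modes brings a 19.2 kcal/mol barrier in free energy (low modes after Grimme, 1 atm) above the reactant at its lowest located minimum at ωB97M-V/def2-TZVP//B3LYP-D3(BJ)/ma-def2-SVP (with p functions on hydrogen) in a conductor-like polarizable continuum model of water. A change of standard state gives a 19.0 kcal/mol barrier in free energy (harmonic, 1 M) above the reactant at its lowest located minimum at ωB97M-V/def2-TZVP//B3LYP-D3(BJ)/ma-def2-SVP (with p functions on hydrogen) in a conductor-like polarizable continuum model of water and a 19.2 kcal/mol barrier in free energy (low modes after Grimme, 1 M) above the reactant at its lowest located minimum at ωB97M-V/def2-TZVP//B3LYP-D3(BJ)/ma-def2-SVP (with p functions on hydrogen) in a conductor-like polarizable continuum model of water. The method used for the geometries offers the same comparison as a shift. There, the barrier, counted from the reactant at its lowest located minimum, falls by 2.4 kcal/mol when free energy (harmonic, 1 atm) takes the place of electronic energy at B3LYP-D3(BJ)/ma-def2-SVP (with p functions on hydrogen) in a conductor-like polarizable continuum model of water.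

How far does the electronic barrier move with the method? On the geometries optimised at B3LYP-D3(BJ)/ma-def2-SVP (with p functions on hydrogen), the saddle point's and those of the minima on both sides, the barrier in electronic energy above the reactant at its lowest located minimum in a conductor-like polarizable continuum model of water comes to 17.3 kcal/mol at B3LYP-D3(BJ)/ma-def2-SVP (with p functions on hydrogen), 15.9 kcal/mol at B3LYP-D3(BJ)/def2-TZVP, 19.5 kcal/mol at PBE0-D3(BJ)/def2-TZVP and 21.4 kcal/mol at ωB97M-V/def2-TZVP.

What does the surrounding medium do to the climb? Three media were tried. Going from the gas phase to a conductor-like polarizable continuum model of dichloromethane at B3LYP-D3(BJ)/ma-def2-SVP (with p functions on hydrogen), both on the geometries optimised in a conductor-like polarizable continuum model of water, in electronic energy, lowers the barrier, counted from the reactant at its lowest located minimum, by 4.3 kcal/mol. Next, going from the gas phase to a conductor-like polarizable continuum model of acetonitrile at B3LYP-D3(BJ)/ma-def2-SVP (with p functions on hydrogen), both on the geometries optimised in a conductor-like polarizable continuum model of water, in electronic energy, lowers the barrier, counted from the reactant at its lowest located minimum, by 5.1 kcal/mol. Then, going from the gas phase to a conductor-like polarizable continuum model of water at B3LYP-D3(BJ)/ma-def2-SVP (with p functions on hydrogen), both on the geometries optimised in a conductor-like polarizable continuum model of water, in electronic energy, lowers the barrier, counted from the reactant at its lowest located minimum, by 5.3 kcal/mol.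

Where does the step lead? The step ends with a reaction energy that comes to -42.4 kcal/mol in electronic energy between the minima at the two ends of the path at ωB97M-V/def2-TZVP//B3LYP-D3(BJ)/ma-def2-SVP (with p functions on hydrogen) in a conductor-like polarizable continuum model of water. The path shows a reaction energy that comes to -45.5 kcal/mol in electronic energy between the minima at the two ends of the path at B3LYP-D3(BJ)/ma-def2-SVP (with p functions on hydrogen) in a conductor-like polarizable continuum model of water.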